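`CC(=O)N(C)[CH2:5][C:7](=O)[CH:1]=[N+:8]=[N-:2]`

C5-C1 has to form, and C5-C7 and C1-N8 have to break; C7-C1 rises to a double bond, and N8 and N2 leave as a molecule of nitrogen with a triple bond between them. The whole change is written `CC(=O)N(C)[CH2:5][C:7](=O)[CH:1]=[N+:8]=[N-:2]>>CC(=O)N(C)[CH2:5][CH:1]=[C:7]=O.[N:8]#[N:2]`.

The starting material is `CC(=O)N(C)CC(=O)C=[N+]=[N-]`, which carries these labels on its reacting atoms: `CC(=O)N(C)[CH2:5][C:7](=O)[CH:1]=[N+:8]=[N-:2]`. Read it from the left. An acetyl group sits on a nitrogen that also carries a methyl group, and that nitrogen is an amide nitrogen. Its third substituent is C5, a methylene carbon with two hydrogens. C5 is bonded to C7, the ketone carbon, which carries the oxygen. On the other side of C7 stands C1, a carbon with one hydrogen and the diazo group. Within that group, C1 is doubly bonded to N8, which has a formal positive charge, and N8 is doubly bonded to N2, which has a formal negative charge.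

The organic product is the ketene `CC(=O)N(C)[CH2:5][CH:1]=[C:7]=O`, and the other product is `N#N`. Neither carries a formal charge. In the ketene, C1 keeps its hydrogen and now bears C5 as well. C7 keeps the oxygen and has no hydrogen on it, so C1, C7 and the oxygen form a chain with two double bonds in a row. The methylene carbon C5 stands between C1 and the amide nitrogen and keeps both of its hydrogens. The acetyl group and the methyl group stay on the amide nitrogen, and that nitrogen stays on C5.

A card of this reaction's class is counted over 56 reactions that we have computed ourselves, each with a path that joins its two ends; each is, as drawn, a Wolff rearrangement; all of them start from a diazoketone in which a primary carbon shifts (Wolff). A barrier counts from the minimum at the reactant end of the path; all energies are electronic, at ωB97M-V/def2-TZVP//B3LYP-D3(BJ)/def2-SVP in the gas phase. The card's barriers have a median of 34.0 kcal/mol; eight of ten lie between 33.0 kcal/mol and 36.1 kcal/mol. With each member left out in turn, the median of the others misses its barrier by 1.0 kcal/mol on the mean and comes within two kcal/mol for 88% of them. The card's estimate for this reaction, made without it, comes to 34.0 kcal/mol. The calculation gives a barrier of 36.2 kcal/mol. Against the card's middle eight tenths this barrier lies at the span's upper edge. The estimate came out 2.2 kcal/mol too low, a miss larger than the card's mean error of 1.0 kcal/mol. At the saddle point, C5-C1: between 2.20 Å and 2.24 Å in eight of ten of the card's reactions, 2.22 Å by the card's estimate, 2.27 Å in the calculation; C5-C7: between 1.59 Å and 1.64 Å in eight of ten of the card's reactions, 1.60 Å by the card's estimate, 1.66 Å in the calculation; C1-N8: between 2.11 Å and 2.23 Å in eight of ten of the card's reactions, 2.19 Å by the card's estimate, 2.07 Å in the calculation. The saddle point is early, judged by how far the bond changes have come.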